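`CC(C)O/[CH:6]=[CH:4]\[CH2:8][O:2][C:3]#[N:7]>>CC(C)O[C@@H:6]([CH:4]=[CH2:8])[N:7]=[C:3]=[O:2]`

`C[Si](C)(C)/[CH:6]=[CH:4]\[CH2:8][O:2][C:3]#[N:7]>>C[Si](C)(C)[C@@H:6]([CH:4]=[CH2:8])[N:7]=[C:3]=[O:2]`

The two reactions shown share their class: either one, taken from left to right as drawn, is a [3,3]-sigmatropic rearrangement of an allylic cyanate or thiocyanate to an isocyanate or isothiocyanate.

Both members share one labelled chain of six atoms, C6, C4, C8, O2, C3 and N7, and each reaction has a single molecule on the left-hand side and a single molecule on the right-hand side. On the left-hand side of the isopropoxy member and of the trimethylsilyl member, C6 and C4 form a carbon-carbon double bond, C4 is joined to the methylene carbon C8, C8 carries O2, and O2 is joined to C3, the carbon of a cyano group ending in N7. On the right-hand side, a new bond appears: N7-C6 forms. O2-C8 breaks. C8-C4 rises to a double bond, and C4-C6 drops to a single bond. C3-O2 rises to a double bond, and N7-C3 drops to a double bond, which gives an isocyanate group on C6. The one group that is changed stands on C6: isopropoxy, bound through its oxygen, in the isopropoxy member, and trimethylsilyl, bound through its silicon, in the trimethylsilyl member. On each side it sits directly on C6, an atom whose bonds change. C4 lies between C6 and C8, the carbon that loses O2.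

The reaction energies compared come from the single level B3LYP-D3(BJ)/def2-SVP, for the gas phase; reactants and products keep the structures optimised at B3LYP-D3(BJ)/def2-SVP, where their harmonic frequencies are computed as well; both reaction energies are defined alike: the difference between the reactant and the product, each at its lowest located minimum, with the left-hand side subtracted; lower means more negative or less positive, and a lower member is named only where the two differ by more than 1.0 kcal/mol; in the zero-point-corrected energy each molecule's electronic energy is raised by the zero-point energy of its harmonic vibrations.

Taken in electronic energy, the reaction energy is -25.0 kcal/mol in the isopropoxy member's case and -30.4 kcal/mol in the trimethylsilyl member's; the difference comes to 5.4 kcal/mol, and the lower value belongs to the trimethylsilyl member.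

For the reaction energy in the zero-point-corrected energy the calculation returns -25.2 kcal/mol for the isopropoxy member and -31.0 kcal/mol for the trimethylsilyl member: the trimethylsilyl member is lower in reaction energy by 5.8 kcal/mol.

Subtracting the isopropoxy member's reaction energy from the trimethylsilyl member's gives the energy of a formal exchange: the trimethylsilyl member's reaction forwards, the isopropoxy member's backwards.

The shifts from electronic energy to the zero-point-corrected energy are -0.2 kcal/mol (the isopropoxy member) and -0.6 kcal/mol (the trimethylsilyl member); the difference between the two changes by 0.4 kcal/mol, from -5.4 kcal/mol to -5.8 kcal/mol.

For 205 pairs from 147 reactions of the class, this change of the kind of energy shifts a reaction energy by 0.4 kcal/mol and the difference within a pair by 0.2 kcal/mol, median sizes; in eight pairs out of ten the difference changes by at most 0.4 kcal/mol; 151 pairs can be ranked in electronic energy, and in the zero-point-corrected energy the ranking is unchanged in 148, reversed in none and lost, as too close, in 3; this pair was itself counted.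

Looking ahead to the next pair of this class, the difference in the zero-point-corrected energy can be put equal to the one in electronic energy, a rule that is off by 0.4 kcal/mol or less eight times out of ten; of the 151 ranked pairs the ranking survives in 148; single reaction energies are shifted at least twice as much, 0.4 kcal/mol against 0.2 kcal/mol in the median; the counts compare one setting with the other and give no verdict on the harmonic treatment.

The rule, applied to this pair, misses by 0.4 kcal/mol, within the 0.4 kcal/mol allowed; the trimethylsilyl member stays the lower member, in electronic energy and in the zero-point-corrected energy.

How often such an estimate holds was counted on some computed cases of the class; for further cases it may hold less often.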